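`[H]/[N:9]=[C:3](/C)[CH:5]=[C:2]=O`

How far apart do two kinds of calculation put the barrier of this step, and what should I allow for on a next step of its kind?

Start with the drawing. C3 carries a methyl group and is double-bonded to N9, which bears one hydrogen. Next to C3 stands C5, which bears one hydrogen and is double-bonded to C2, and C2 is double-bonded to the oxygen. The step as drawn is `[H]/[N:9]=[C:3](/C)[CH:5]=[C:2]=O>>C[C@:3]12[C:2](=O)[C@H:5]1[NH:9]2`.

A class here gathers steps in which the same bonds change; in this step a carbon-carbon bond forms, a carbon-nitrogen bond forms, a carbon-carbon double bond becomes a single bond and a carbon-nitrogen double bond becomes a single bond; its fellow members are steps that start from one molecule, from a public data set, recomputed here. The sorting looks at the changing bonds and at which of them share an atom, at nothing beyond in the molecule; the members hold up to 9 non-hydrogen atoms.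

The reactant is one open-chain molecule, an imine joined to a ketene through the single bond C3-C5. As drawn, C2 and C3 are separated by C5, and C5 and N9 are separated by C3. C3-C2 forms across C5, and C5-N9 forms across C3, so two bonds form within one molecule and no second partner enters. C5-C2 drops to a single bond, and C3-N9 drops to a single bond. The product is a bicycle of two three-membered rings that share the C3-C5 bond: a cyclopropanone ring with the carbonyl at C2, and an aziridine ring with N9 as its nitrogen. C3 now bears the methyl group, C2, C5 and N9, and C5 bears its hydrogen, C2, C3 and N9.

Electronic energies in the gas phase, barriers from the minimum at the reactant end of the path; both levels on geometries from B3LYP-D3(BJ)/def2-SVP. -0.4 kcal/mol: by so much this step's barrier moves from B3LYP-D3(BJ)/def2-SVP, 79.6 kcal/mol, to ωB97M-V/def2-TZVP, 79.2 kcal/mol. Its class, 91 steps computed alike, has a median of -2.8 kcal/mol for that change, with eight of ten from -6.6 kcal/mol to +1.3 kcal/mol: this step lies inside that span. Here the allowance outweighs the class's median move, -2.8 kcal/mol; what carries over to a next step computed alike is the barrier at B3LYP-D3(BJ)/def2-SVP plus the class's median, with an allowance of 4.1 kcal/mol, as an estimate of the barrier at ωB97M-V/def2-TZVP: of the steps counted, eight of ten or more bear that out. This step's own barriers, 79.6 kcal/mol at B3LYP-D3(BJ)/def2-SVP and 79.2 kcal/mol at ωB97M-V/def2-TZVP, differ by 0.4 kcal/mol; the class's median added gives a sum of 76.8 kcal/mol, 2.4 kcal/mol away: within the allowance; here the barrier at B3LYP-D3(BJ)/def2-SVP taken as it is lies nearer than the sum. This step belongs to the 91 steps counted.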